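The question: how high is the barrier of the step below at each of three levels of theory, when the saddle point and the minima on both sides stay as optimised at B3LYP-D3(BJ)/def2-SVP?

The drawing `CC(=O)O/[CH:2]=[CH:9]/[C:5](C)=[CH2:4].C/[CH:6]=[CH:1]\C=O>>CC(=O)O[C@H:2]1[CH:9]=[C:5](C)[CH2:4][C@@H:1](C=O)[C@H:6]1C` puts an acetoxy group on C2 and a methyl group on C5 and leaves C4 as a methylene end; on the other molecule it puts a formyl group on C1 and a methyl group on C6. Two bonds form, C4-C1 and C2-C6, and the product has a six-membered ring. C5-C9 rises to a double bond, and C4-C5, C9-C2 and C1-C6 each drop to a single bond. The product carries the acetoxy group on C2, the formyl group on C1 and methyl groups on C5 and C6. The step drawn here, read from left to right, is a Diels-Alder reaction. At the saddle point the reacting atoms form a ring of six atoms; its shape is endo, with formyl as the reference group, and s-cis at the carbonyl group on C1.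

The other two levels, B3LYP/6-31G(d) and M06-2X/def2-TZVP, are single points on those optimised structures. What barrier does each level give? What reaction energy goes with each? By how much does each barrier differ from the one at the geometry's own level?

Unless something else is named, barriers are counted from the separated molecules and given in electronic energy, in the gas phase, at B3LYP-D3(BJ)/def2-SVP. On this basis the step has a barrier of 10.4 kcal/mol at B3LYP-D3(BJ)/def2-SVP in the gas phase, in electronic energy, above the separated molecules. The single point with the smaller basis set gives a barrier of 22.4 kcal/mol at B3LYP/6-31G(d)//B3LYP-D3(BJ)/def2-SVP in the gas phase, in electronic energy, above the separated molecules. The remaining single point gives a barrier of 16.7 kcal/mol at M06-2X/def2-TZVP//B3LYP-D3(BJ)/def2-SVP in the gas phase, in electronic energy, above the separated molecules.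

Now the reaction energies, taken in the same order of levels. Across the whole step the geometry's own level gives a reaction energy of -44.0 kcal/mol at B3LYP-D3(BJ)/def2-SVP in the gas phase, in electronic energy, between the separate, relaxed molecules of the two sides. The next single point gives a reaction energy of -33.1 kcal/mol at B3LYP/6-31G(d)//B3LYP-D3(BJ)/def2-SVP in the gas phase, in electronic energy, between the separate, relaxed molecules of the two sides. The last one gives a reaction energy of -44.2 kcal/mol at M06-2X/def2-TZVP//B3LYP-D3(BJ)/def2-SVP in the gas phase, in electronic energy, between the separate, relaxed molecules of the two sides.

That leaves the barriers set against the geometry's own level. Going from B3LYP-D3(BJ)/def2-SVP to B3LYP/6-31G(d)//B3LYP-D3(BJ)/def2-SVP, in electronic energy in the gas phase, raises the barrier, counted from the separated molecules, by 12.0 kcal/mol. For the remaining level, going from B3LYP-D3(BJ)/def2-SVP to M06-2X/def2-TZVP//B3LYP-D3(BJ)/def2-SVP, in electronic energy in the gas phase, raises the barrier, counted from the separated molecules, by 6.3 kcal/mol.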